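`CC(C)/[CH:4]=[S+:8]/[O-:6].CC(C)O[CH:3]=[CH2:9]>>CC(C)O[C@H:3]1[O:6][S:8][C@@H:4](C(C)C)[CH2:9]1`

`CC(C)/[CH:4]=[S+:8]/[O-:6].c1coc([CH:3]=[CH2:9])c1>>CC(C)[C@@H:4]1[S:8][O:6][C@H:3](c2ccco2)[CH2:9]1`

The pair shown is made of two reactions of a single class: from left to right as drawn, a 1,3-dipolar cycloaddition of a sulfine (a thiocarbonyl oxide) to an alkene each time.

Both the isopropoxy member and the 2-furyl member have the same sulfine on the left-hand side: C4 bears an isopropyl group and a double bond to S8, S8 bears O6, and the formal charges stand plus on S8 and minus on O6. Its partner is an alkene with C9 as the methylene end and C3 as the substituted carbon. The right-hand side of each is one uncharged five-membered ring, running C3, O6, S8, C4, C9 and back to C3. In both, C4-C9 and O6-C3 are new bonds, C4-S8 drops to a single bond and C9-C3 drops to a single bond; no two atoms bonded on the left-hand side stand unbonded on the right-hand side. The one group changed is the substituent on C3: isopropoxy, attached through its oxygen, in the isopropoxy member, and 2-furyl, attached through a ring carbon, in the 2-furyl member. It sits directly on an atom whose bonds change, on each side: on the alkene carbon at the left, on the ring carbon bonded to O6 and C9 at the right.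

The level B3LYP-D3(BJ)/def2-SVP and electronic energy are common to the four reaction energies; reactants and products keep their gas-phase structures, and the solvent model is applied to these in a single-point calculation; a reaction energy is, for both members, the difference between the separate, relaxed molecules of the two sides, left-hand side subtracted from right-hand side; which member has the lower, that is the more negative, reaction energy is said only for differences above 1.0 kcal/mol. The isopropoxy member has a reaction energy of -50.7 kcal/mol in the gas phase, the 2-furyl member one of -39.5 kcal/mol, so that the isopropoxy member lies 11.2 kcal/mol lower. Taken in a conductor-like polarizable continuum model of toluene, the reaction energy is -48.7 kcal/mol in the isopropoxy member's case and -37.6 kcal/mol in the 2-furyl member's; the difference comes to 11.1 kcal/mol, and the lower value belongs to the isopropoxy member. The 2-furyl member's reaction energy less the isopropoxy member's equals the energy of an exchange on paper, in which the 2-furyl member's reaction runs forwards and the isopropoxy member's backwards. From the gas phase to the conductor-like model of toluene, +2.0 kcal/mol is the shift of the isopropoxy member's reaction energy and +1.9 kcal/mol that of the 2-furyl member's; the difference reads +11.2 kcal/mol in the gas phase and +11.1 kcal/mol in the conductor-like model of toluene and so changes by 0.1 kcal/mol. For this class the count runs over 480 pairs, which draw on 376 reactions: signs aside, the median is 1.8 kcal/mol for a reaction energy's shift and 0.3 kcal/mol for a difference's change, and 0.5 kcal/mol bounds the change in eight pairs out of ten; a lower member is named in the gas phase in 374 pairs; in the conductor-like model of toluene that member stays lower in 364, gives way in none, and the call is too close in 10; this pair was itself counted. Given a further pair from this class, take the difference as it stands in the gas phase and use that value in the conductor-like model of toluene: eight pairs out of ten stay within 0.5 kcal/mol; of the 374 ranked pairs the ranking survives in 364; one reaction energy alone shifts by 1.8 kcal/mol in the median, at least double the 0.3 kcal/mol of a difference; the 0.5 kcal/mol reflects how the differences scatter, not how accurate the continuum model is. This pair: a change of 0.1 kcal/mol in the difference, within the 0.5 kcal/mol that covers eight pairs in ten; in the gas phase as in the conductor-like model of toluene, the lower reaction energy belongs to the isopropoxy member.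

How often such an estimate holds was counted on some computed cases of the class; for further cases it may hold less often.

Oxidised sulfur needs a larger basis than def2-SVP. With the geometries unchanged, a better level, ωB97M-V/def2-TZVP, gives gas-phase reaction energies of -40.7 kcal/mol for the isopropoxy member and -32.8 kcal/mol for the 2-furyl member.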